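`COC(=O)C[N+:1](=[CH2:5])[O-:8].C[C:7]([N+](=O)[O-])=[CH2:3]>>COC(=O)C[N:1]1[CH2:5][C@@:7](C)([N+](=O)[O-])[CH2:3][O:8]1`

`CC[N+:1](=[CH2:5])[O-:8].C[C:7]([N+](=O)[O-])=[CH2:3]>>CC[N:1]1[CH2:5][C@:7](C)([N+](=O)[O-])[CH2:3][O:8]1`

The pair shown is made of two reactions of a single class: from left to right as drawn, a 1,3-dipolar cycloaddition of a nitrone to an alkene each time.

The alkene on the left-hand side is the same in both reactions: C7 carries a methyl group and a nitro group, and a double bond joins it to the methylene end C3. Beside it stands a nitrone in which N1 bears a positive formal charge, O8 a negative one, and a double bond links N1 to the methylene carbon C5. The right-hand side of each reaction is a single molecule with a saturated five-membered ring running N1, C5, C7, C3, O8 and back to N1. Two bonds are new there: C5-C7 forms, and O8-C3 forms. C5-N1 drops to a single bond, as does C7-C3, and the formal charges on N1 and O8 are gone. The one group that is changed stands on N1: in the (methoxycarbonyl)methyl member it is a (methoxycarbonyl)methyl group, in the ethyl member an ethyl group. On both sides of each reaction this group sits directly on N1, an atom whose bonds change, and on the right-hand side it lies outside the ring. In the (methoxycarbonyl)methyl member, the ester group stands one methylene carbon away from N1; in the ethyl member, a methyl group stands there.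

Which member has the lower, that is the more negative, reaction energy is said only for differences above 1.0 kcal/mol; the same structures, those optimised in the gas phase, are used in both media; right-hand side less left-hand side, taken between the separate, relaxed molecules of the two sides: that is either member's reaction energy; the four reaction energies are electronic energies, computed at B3LYP-D3(BJ)/def2-SVP.

Taken in the gas phase, the reaction energy is -34.3 kcal/mol in the (methoxycarbonyl)methyl member's case and -29.5 kcal/mol in the ethyl member's: a difference of 4.8 kcal/mol, and the (methoxycarbonyl)methyl member lies lower.

The reaction energies in a conductor-like polarizable continuum model of toluene are -31.4 kcal/mol (the (methoxycarbonyl)methyl member) and -27.4 kcal/mol (the ethyl member): the (methoxycarbonyl)methyl member is lower in reaction energy by 4.0 kcal/mol.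

Subtracting the (methoxycarbonyl)methyl member's reaction energy from the ethyl member's gives the energy of a formal exchange: the ethyl member's reaction forwards, the (methoxycarbonyl)methyl member's backwards.

The (methoxycarbonyl)methyl member's reaction energy shifts by +2.9 kcal/mol between the gas phase and the conductor-like model of toluene; the ethyl member's shifts by +2.1 kcal/mol; that takes the difference from +4.8 kcal/mol to +4.0 kcal/mol: a change of 0.8 kcal/mol.

Within the class (286 counted pairs from 353 reactions), the median shift of a reaction energy is 2.1 kcal/mol in size, the median change of a difference 0.4 kcal/mol; eight in ten differences change by 0.7 kcal/mol or less; a lower member is named in the gas phase in 195 pairs; in the conductor-like model of toluene that member stays lower in 176, gives way in none, and the call is too close in 19; this pair is part of that count.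

On a further pair from this class, take the difference as it stands in the gas phase and use that value in the conductor-like model of toluene: eight pairs out of ten stay within 0.7 kcal/mol; of the 195 ranked pairs the ranking survives in 176; the 0.4 kcal/mol of a difference compares with 2.1 kcal/mol for a reaction energy on its own: at least double; the counts compare one setting with the other and give no verdict on the continuum model.

Carried over unchanged, this pair's difference would be off by 0.8 kcal/mol, outside the 0.7 kcal/mol allowed; and the (methoxycarbonyl)methyl member keeps the lower reaction energy from the gas phase to the conductor-like model of toluene.

How often such an estimate holds was counted on some computed cases of the class; for further cases it may hold less often.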